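The forecaster thought first of a shift of a cyano group from one imine carbon to the other, with the bridging nitrogen in between. Let us put the structures on the board so that we can see what it was looking at. The reactant is `[H]/N=[C:7]([C:6]#N)\[N:8]=[C:3](\C)C#N` and the product is `C[C:3](C#N)([C:6]#N)[N:8]=[C:7]=N`. In the reactant the cyano carbon C6 is bonded to C7, and C7 is bonded to N8, which is drawn with a double bond to C3. In the product C6 is bonded to C3, which then bears a methyl group and two cyano groups. Between the two pictures C7-C6 breaks and C3-C6 forms. The four atoms C3, N8, C7 and C6 make up the ring of the transition state.

Now the reasoning, told briefly. The forecaster pictured the cyano carbon bonded in part to both C3 and C7 at the saddle point. It reasoned that a cyano group could carry partial bonds to two centres, and that its nitrogen could take up some negative charge. The forecaster argued that the other groups on C3 and C7 should steady the positive charge on those carbons (mistakenly in the case of the cyano group already on C3, an electron acceptor that destabilises such a charge), and that this should keep the barrier within reach. It thought, all the same, that a four-membered arrangement with a bridging carbon would demand distortion, so it expected a barrier that reflects this cost. The forecaster judged the two sides to be close in energy, so the transition state should be central. It expected the two partial bonds to be of like length, with C3-C6 expected to be the longer one.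

We turn to the calculation, and we begin with geometry. The saddle point shows C7-C6 at 2.50 Å and C3-C6 at 2.61 Å at the transition state. For the electronic side we need a convention: the charges are IAO charges and the bond orders are of Wiberg's kind, in the IAO basis, at B3LYP-D3(BJ)/def2-SVP on the data set's geometries. At the same geometry we find a bond order of 0.13 for C7-C6 at the transition state and a bond order of 0.12 for C3-C6. On how far each of the two has changed: C7-C6 has made 88% of its change in bond order, and C3-C6 has made 11% of its change in bond order. On the pair as a whole: the two forming and breaking bonds have made 49% of their change in bond order on average. The two bonds to the bridging nitrogen come out with a bond order of 1.45 for C3-N8 and a bond order of 1.50 for C7-N8. For the charges the calculation gives a charge of -0.35 e on C6, a charge of 0.31 e on C3 and a charge of 0.44 e on C7.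

Now we need energies, and a word on how they are counted: the level is B3LYP-D3/TZVP in the gas phase and the energies are given in electronic energy, unless something else is named; a barrier is counted from the reactant as the data set optimised it on its own. The saddle point and the energies, at B3LYP-D3/TZVP, come from the RGD1 data set, which assigned the saddle point to this reaction with a trained classifier and reports no path followed from it at a DFT level; ours, on the data set's geometries, are the bond orders and charges, at B3LYP-D3(BJ)/def2-SVP. The data set lists this step in the opposite direction: the side told here as the reactant is the one that it lists as the product, and the barrier told here is counted from the data set's own energies of the saddle point and of that side. For the step as we have drawn it on the board the calculation gives a 65.4 kcal/mol barrier in electronic energy at B3LYP-D3/TZVP in the gas phase (above the reactant as the data set optimised it on its own). Between the two sides it gives a reaction energy of -0.1 kcal/mol in electronic energy at B3LYP-D3/TZVP in the gas phase (between the molecules of the two sides, each as the data set optimised it on its own). For the way back we have a reverse barrier of 65.6 kcal/mol in electronic energy at B3LYP-D3/TZVP in the gas phase (above the product as the data set optimised it on its own).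

That leaves the items one by one. On the breaking bond: the blind forecast of 1.95 Å for C7-C6 at the transition state is 0.55 Å shorter than the calculated value. On the forming bond: the forecast of 2.05 Å for C3-C6 is 0.56 Å shorter than the calculated value. On the position of the transition state: the blind forecast that the transition state would be central holds: this is a central transition state. On the height of the barrier: the blind forecast of 38.0 kcal/mol for the barrier in electronic energy at B3LYP-D3/TZVP in the gas phase (above the reactant as the data set optimised it on its own) lies 27.4 kcal/mol under the calculated value.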